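A: Start with the structures: `CO[B:3](OC)[CH2:2][C:5](C1CCCC1)=[O:6]>>CO[B:3](OC)[O:6][C:5](C1CCCC1)=[CH2:2]`.

B: What sits on the reacting atoms?

A: B3 carries two methoxy groups and is bound to the methylene carbon C2. C5 stands next to C2, bears the cyclopentyl ring and holds the carbonyl oxygen O6.

B: And on the right?

A: B3 now sits on O6, still with both methoxy groups, and C5 keeps its cyclopentyl ring while C2 ends as a terminal methylene. As drawn, from left to right, this step is a 1,3-shift of boron from carbon to oxygen in an alpha-boryl ketone.

B: Which bonds change?

A: B3-O6 forms and B3-C2 breaks. C2-C5 rises to a double bond, and C5-O6 drops to a single bond.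

B: What would one expect from the structures alone?

A: The forecaster reasoned that the strong bond from boron to oxygen should outweigh the bond from boron to an alkyl carbon and the cost of trading the carbon-oxygen double bond for a weaker carbon-carbon double bond. The forecaster expected the step to run downhill. The forecaster argued that two alkoxy groups leave boron a weaker Lewis acid, and it reasoned that this would temper the energy released. It thought that the same weakness would raise the barrier, because the carbonyl oxygen should donate into the vacant boron orbital at the saddle point. The forecaster pictured boron partly bonded to C2 and O6 at the top of the barrier.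

B: How high is that barrier, then?

A: What follows is electronic energy at ωB97M-V/def2-TZVP on geometries from B3LYP-D3(BJ)/def2-SVP in the gas phase wherever nothing else is named, with each barrier counted from the reactant at its lowest located minimum. The calculation gives a 26.6 kcal/mol barrier in electronic energy above the reactant at its lowest located minimum at ωB97M-V/def2-TZVP//B3LYP-D3(BJ)/def2-SVP in the gas phase. The blind forecast of 26.0 kcal/mol for the barrier in electronic energy above the reactant at its lowest located minimum at ωB97M-V/def2-TZVP//B3LYP-D3(BJ)/def2-SVP in the gas phase was 0.6 kcal/mol too low, which counts as a hit.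

B: Where else can the count start?

A: At the reactant end of the path itself, where the calculation has a 25.5 kcal/mol barrier in electronic energy above the minimum at the reactant end of the path at ωB97M-V/def2-TZVP//B3LYP-D3(BJ)/def2-SVP in the gas phase.

B: And with the same geometries at other levels?

A: With the saddle point and the minima on both sides kept as optimised at B3LYP-D3(BJ)/def2-SVP, the barrier in electronic energy above the reactant at its lowest located minimum in the gas phase comes to 29.0 kcal/mol at B3LYP-D3(BJ)/def2-SVP, 29.4 kcal/mol at B3LYP-D3(BJ)/6-31G(d), 25.5 kcal/mol at M06-2X/6-31G(d), 25.8 kcal/mol at M06-2X/def2-TZVP and 26.6 kcal/mol at ωB97M-V/def2-TZVP.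

B: Set against the level that made the geometries?

A: With the functional kept, going from B3LYP-D3(BJ)/def2-SVP to B3LYP-D3(BJ)/6-31G(d)//B3LYP-D3(BJ)/def2-SVP, in electronic energy in the gas phase, moves the barrier, counted from the reactant at its lowest located minimum, by 0.4 kcal/mol, which counts as about the same. Changing the functional, going from B3LYP-D3(BJ)/def2-SVP to M06-2X/6-31G(d)//B3LYP-D3(BJ)/def2-SVP, in electronic energy in the gas phase, lowers the barrier, counted from the reactant at its lowest located minimum, by 3.5 kcal/mol. With that functional and the other basis set, going from B3LYP-D3(BJ)/def2-SVP to M06-2X/def2-TZVP//B3LYP-D3(BJ)/def2-SVP, in electronic energy in the gas phase, lowers the barrier, counted from the reactant at its lowest located minimum, by 3.2 kcal/mol.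

B: Where does the step lead?

A: The step has a -9.8 kcal/mol reaction energy in electronic energy between the minima at the two ends of the path at ωB97M-V/def2-TZVP//B3LYP-D3(BJ)/def2-SVP in the gas phase. The path also shows a -9.8 kcal/mol reaction energy in electronic energy between the minima at the two ends of the path at B3LYP-D3(BJ)/def2-SVP in the gas phase. The two sides show a -9.8 kcal/mol reaction energy in electronic energy between the separate, relaxed molecules of the two sides at ωB97M-V/def2-TZVP//B3LYP-D3(BJ)/def2-SVP in the gas phase. The blind forecast of -14.0 kcal/mol for the reaction energy in electronic energy between the separate, relaxed molecules of the two sides at ωB97M-V/def2-TZVP//B3LYP-D3(BJ)/def2-SVP in the gas phase was 4.2 kcal/mol too low.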